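`C[C:7]1=[C:5](c2ccccc2)[C@@H:6]2CC[C@H:1]1[C:3]2=[O:8]>>C[C:7]1=[CH:1]CC[CH:6]=[C:5]1c1ccccc1.[C-:3]#[O+:8]`

`C[C:7]1=[C:5](C(=O)C(F)(F)F)[C@@H:6]2CC[C@H:1]1[C:3]2=[O:8]>>C[C:7]1=[CH:1]CC[CH:6]=[C:5]1C(=O)C(F)(F)F.[C-:3]#[O+:8]`

Each of the two reactions drawn here, read from left to right, is a cheletropic loss of carbon monoxide from a cyclic ketone to a diene.

The single change between the two structures is the group on C5: the phenyl member carries a benzene ring there, joined through one ring carbon, and the trifluoroacetyl member carries a carbonyl carbon that bears a trifluoromethyl group. The rest of the two reactants is the same. Each is a bicyclic ketone. Its six-membered carbocycle runs through C1, C7, C5, C6 and two methylene carbons, and the carbonyl carbon C3, double-bonded to O8, bridges C1 and C6. C5 and C7 are joined by a double bond, and C7 bears a methyl group. C1 and C6 are the two bridgehead carbons, each with one hydrogen.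

The bond changes are the same in both members. The bonds C6-C3 and C1-C3 break, no new bond forms between atoms of the skeleton, and C3 leaves with O8. In the ring that remains, C6-C5 rises to a double bond, C7-C1 rises to a double bond, and C5-C7 drops to a single bond; in the fragment that leaves, C3-O8 rises to a triple bond. The changed group sits on C5, an atom with no bond that breaks. C5 stands next to C6, one of the two atoms that part from C3, and lies two bonds from C3 along that route. The carbonyl group within the trifluoroacetyl group stays as drawn. The products are carbon monoxide, the same for both members, and a six-membered ring diene with the methyl group on C7 and the member's group on C5.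

Two barriers that lie 1.0 kcal/mol or less apart count as too close to call; no structure is optimised anew for either level: the geometries are those of B3LYP-D3(BJ)/def2-SVP; the zero of both barriers is the reactant at its lowest located minimum; every barrier below is an electronic energy in the gas phase. At B3LYP-D3(BJ)/def2-SVP, the phenyl member has a barrier of 36.6 kcal/mol and the trifluoroacetyl member one of 35.6 kcal/mol: the two lie 1.0 kcal/mol apart, too close to call. For the phenyl member the barrier at B3LYP-D3(BJ)/def2-TZVP is 33.7 kcal/mol, for the trifluoroacetyl member it is 32.1 kcal/mol: the two lie 1.6 kcal/mol apart, and the trifluoroacetyl member has the lower barrier. The change from B3LYP-D3(BJ)/def2-SVP to B3LYP-D3(BJ)/def2-TZVP moves the phenyl member's barrier by -2.9 kcal/mol and the trifluoroacetyl member's by -3.5 kcal/mol; the gap, the trifluoroacetyl member's barrier less the phenyl member's, goes from -1.0 kcal/mol to -1.6 kcal/mol: a move of 0.6 kcal/mol. Among 320 counted pairs that 264 reactions of the class form, the same change of level moves a barrier by 3.4 kcal/mol in the median and a pair's gap by 0.2 kcal/mol, sizes without sign; eight of ten gaps move by 0.5 kcal/mol or less; 131 of the pairs have a gap that is called at B3LYP-D3(BJ)/def2-SVP: at B3LYP-D3(BJ)/def2-TZVP the order is kept in 107 of these, turned round in none and too close to call in 24; this pair is among those counted. Should a further pair of this class come up, the estimate of the gap at B3LYP-D3(BJ)/def2-TZVP is the gap at B3LYP-D3(BJ)/def2-SVP, to within 0.5 kcal/mol in eight cases of ten; the barriers themselves move at least twice as far: 3.4 kcal/mol in the median against 0.2 kcal/mol; the 0.5 kcal/mol comes from the spread of the gaps' moves and holds nothing of the error of either level. For this pair the gap's move is 0.6 kcal/mol: beyond the 0.5 kcal/mol of eight in ten; at B3LYP-D3(BJ)/def2-SVP the two are too close to call; at B3LYP-D3(BJ)/def2-TZVP the trifluoroacetyl member has the lower barrier.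

How often such an estimate holds was counted on some computed cases of the class; for further cases it may hold less often.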